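To find the bonds that have to be made and broken, start from the drawing: `CCOC(=O)[C:2](/[CH:6]=[CH:9]\[CH:7]=[CH:8]\C)=[C:5]=O>>CCOC(=O)[C:2]1=[CH:6][CH:9]=[CH:7][C@@H:8](C)[C:5]1=O`. The step drawn here, read from left to right, is a six-electron ring closure of a dienylketene to a cyclohexa-2,4-dienone. C5-C8 is the one new bond, and no atom leaves its partner anywhere in the drawing. On the left stands an open chain. C5 is the central carbon of the ketene, double-bonded to its oxygen and to C2. C2 also carries the ethyl ester group and the chain, which runs through C6, C9 and C7 to C8 and ends in a methyl group on C8. The C6-C9 double bond is drawn cis, with C2 and C7 on the same side. The C7-C8 double bond is drawn trans, with C9 and the methyl group on opposite sides. On the right stands a six-membered ring of C2, C6, C9, C7, C8 and C5. C5 is now a ketone carbon between C2 and C8. C5-C2 drops to a single bond, as do C6-C9 and C7-C8. C2-C6 and C9-C7 each rise to a double bond. C8 now carries the methyl group and one hydrogen, and it is drawn as a stereocentre. The energies are electronic, in the gas phase; the two levels differ in how the energy is computed, not in the structures: the geometries are those of B3LYP-D3(BJ)/def2-SVP; a reaction energy is the difference between the reactant and the product, each at its lowest located minimum. At M06-2X/def2-TZVP this step's reaction energy is -17.2 kcal/mol; at ωB97M-V/def2-TZVP it is -19.7 kcal/mol, a shift of -2.5 kcal/mol. In this class, with 127 steps counted, the median shift is -2.3 kcal/mol, with eight of ten between -3.1 kcal/mol and -1.8 kcal/mol; this step, one of those counted, lies inside that span. Given a further step of the class, the estimate of the reaction energy at ωB97M-V/def2-TZVP is the value at M06-2X/def2-TZVP less 2.3 kcal/mol, give or take 0.8 kcal/mol, that span's farthest reach from its median; what the margin covers is the shift's spread among the counted steps, not the error of either level. Applied to this step, the rule turns -17.2 kcal/mol into -19.5 kcal/mol (less 2.3 kcal/mol); the calculation at ωB97M-V/def2-TZVP has -19.7 kcal/mol; the difference, 0.2 kcal/mol, is inside the margin.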